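The question is which bonds are made and broken in `CC[C:6](CC)([CH2:2]C(F)(F)F)[S@:7](C)=[O:3]>>CC[C:6](CC)=[CH:2]C(F)(F)F.C[S:7][OH:3]`, and what each reacting atom bears at the end.

As drawn, from left to right, this step is a sulfoxide syn elimination.

Three bonds are drawn as changing: H2-O3 forms, H2-C2 breaks and C6-S7 breaks. In the reactant `CC[C:6](CC)([CH2:2]C(F)(F)F)[S@:7](C)=[O:3]`, C6 carries two ethyl groups, C2 and S7, and has no hydrogen. C2 is a methylene carbon: it bears the trifluoromethyl group, H2 and a second hydrogen. S7 bears a methyl group, O3 and C6, and is drawn as a stereocentre. The drawn connection runs H2, C2, C6, S7, O3, and the new bond joins the two ends of that chain. In the product `CC[C:6](=[CH:2]C(F)(F)F)CC`, C2-C6 rises to a double bond; C6 now bears its two ethyl groups and C2, and C2 bears the trifluoromethyl group and one hydrogen. In the product `C[S:7][OH:3]`, S7-O3 drops to a single bond; O3 now bears the former H2, and S7 bears the methyl group and O3.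

Electronic energies in the gas phase, barriers from the reactant at its lowest located minimum; both levels on geometries from B3LYP-D3(BJ)/def2-SVP.

Between M06-2X/def2-TZVP and ωB97M-V/def2-TZVP this step's barrier moves by +0.9 kcal/mol: from 30.3 kcal/mol to 31.2 kcal/mol.

The moves of 121 steps computed alike in its class have the median +1.5 kcal/mol; the middle eight tenths reach from +1.0 kcal/mol to +1.8 kcal/mol: this step lies under the lower end of that span.

Take what M06-2X/def2-TZVP gives for the barrier of a next step computed alike, add the class's median, and the result estimates the ωB97M-V/def2-TZVP barrier within an allowance of 0.5 kcal/mol: of the steps counted, eight of ten or more bear that out.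

By themselves this step's two barriers differ by 0.9 kcal/mol; after the median is added the sum, 31.8 kcal/mol, stands 0.6 kcal/mol away, outside the allowance.

The 121 steps counted do not include this step.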